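A: Start with what is drawn. The reactant is `C[CH:6](C)CC(=O)[CH:5]([NH2:9])[OH:4]`. C5 carries a hydroxyl group through O4, an amino group through N9, and one hydrogen, and it stands next to the ketone carbon. C6 is the tertiary carbon with two methyl groups and H6, separated from the ketone by a methylene group.

B: And the products?

A: The keto aldehyde `CC(C)CC(=O)C=O` and ammonia, `N`. With labels the step is `C[CH:6](C)CC(=O)[CH:5]([OH:4])[NH2:9]>>C[CH:6](C)CC(=O)[CH:5]=[O:4].[NH3:9]`. C5-N9 breaks, O4-H4 breaks and C6-H6 breaks. N9-H6 forms and C6-H4 forms. C5-O4 rises to a double bond.

B: So C6 gives one hydrogen away and takes another back. How do the reacting atoms sit at the saddle point?

A: They form a ring of six atoms.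

B: What would one make of it from the structures alone?

A: The forecaster reasoned that C6 would have to release a hydrogen toward nitrogen in a hydride-like sense (a mistake, since an amino nitrogen accepts a hydrogen as a proton) and take up a proton from oxygen. It reasoned that one centre doing both should be unfavourable, so the barrier was expected to lie above that of ordinary polar eliminations.

B: And the sequence?

A: The forecaster judged the carbon-nitrogen bond at C5 to be the weakest link of the set. It thought that the departing ammonia would pull H6 off C6, and, following its mistaken hydride picture, that the methyl groups would stabilise positive character there. Only then was H4 expected to migrate from O4 to C6, so C5-N9 should change before O4-H4. The forecaster pictured two stages through a single saddle point. It expected bond breaking to be advanced with the second hydrogen transfer still pending, so the saddle point should sit midway.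

B: Then let us walk the path. Conventions, please.

A: Throughout, energies are given in electronic energy at B3LYP-D3(BJ)/def2-SVP in the gas phase, unless something else is named, and a barrier is counted from the minimum at the reactant end of the path. Also, by bond order is meant the Wiberg bond order in the IAO basis.

B: Where do the two hydrogens and the nitrogen stand at the start of the stretch?

A: In the calculation, 1% into the stretch of the path in which the bonds change, the electronic energy at B3LYP-D3(BJ)/def2-SVP in the gas phase stands at 20.4 kcal/mol above the minimum at the reactant end of the path; C6-H4 is 1.95 Å long (bond order 0.02), N9-H6 is 1.94 Å long (0.05), O4-H4 is 0.96 Å long (0.82), C5-N9 is 1.49 Å long (0.98), C6-H6 is 1.08 Å long (0.86).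

B: Now look at the same five bonds at the top of the profile. Where is that?

A: On the computed path, the transition state lies at 33% of the stretch of the path in which the bonds change. At that place, 33% into the stretch of the path in which the bonds change, the electronic energy at B3LYP-D3(BJ)/def2-SVP in the gas phase stands at 68.0 kcal/mol above the minimum at the reactant end of the path; C6-H4 is 1.57 Å long (bond order 0.33), N9-H6 is 1.12 Å long (0.68), O4-H4 is 1.15 Å long (0.52), C5-N9 is 1.57 Å long (0.82), C6-H6 is 1.83 Å long (0.17).

B: Compare the hydrogen on its way to nitrogen with the bond that lets ammonia go.

A: At the transition state, N9-H6 is further along than C5-N9, and along the path C5-N9 lags behind N9-H6.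

B: And the pair of bonds around H6?

A: Along the path C6-H6 and N9-H6 change together.

B: What about H4, leaving oxygen and arriving at carbon?

A: At the transition state, O4-H4 and C6-H4 are about equally far along. For the arriving end, along the path C6-H4 changes before C5-N9.

B: When does the bond to nitrogen go, then?

A: C5-N9 is half changed at 63% of the stretch of the path in which the bonds change, while O4-H4 is half changed at 36% of that stretch.

B: That speaks to the sequence.

A: Concerning the sequence, the blind forecast that C5-N9 would change before O4-H4 along the path does not hold: along the path O4-H4 changes before C5-N9.

B: Number of stages?

A: The forecast that the path would run in two stages does not hold: the path runs in one stage.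

B: The location of the saddle point?

A: As to its position, the forecast that the transition state would be central holds: judged by how far the bond changes have come, the transition state is central.

B: How high is the climb?

A: The path's own profile has a 68.0 kcal/mol barrier in electronic energy above the minimum at the reactant end of the path at B3LYP-D3(BJ)/def2-SVP in the gas phase. A single-point energy on the same geometries yields a 70.8 kcal/mol barrier in electronic energy above the minimum at the reactant end of the path at ωB97M-V/def2-TZVP//B3LYP-D3(BJ)/def2-SVP in the gas phase.

B: And the number put forward beforehand?

A: On the height, the blind forecast of 62.0 kcal/mol for the barrier in electronic energy above the minimum at the reactant end of the path at B3LYP-D3(BJ)/def2-SVP in the gas phase came out 6.0 kcal/mol too low.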